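What could the forecaster see, and what not? It had the two drawn structures, the four bonds that change, the level and the medium. It had no number of the calculation.

What do the structures show? The reactant is `NC(C=O)C=O`, with labels `N[CH:1]([CH:7]=O)[CH:8]=O`. C1 carries an amino group and two formyl groups. One formyl carbon is C7. The other is C8, which holds H8. The product is `NCC(=O)C=O`, with labels `N[CH2:1][C:8](=O)[CH:7]=O`.

Which bonds change between the two drawings? C8-H8 breaks and C1-C7 breaks. C1-H8 forms and C8-C7 forms. C1 and C8 are bonded to each other on both sides. The four reacting atoms make a ring of four at the transition state.

How did the forecaster argue toward a barrier? The forecaster pictured a double shift between two neighbouring carbons in which all four atoms share partial bonds. It reasoned that the hydrogen and the formyl carbon would both have to bridge the same two carbons within one small ring. It thought that no lone pair and no pi system would give real help there. The forecaster argued that the amino group might support some positive character on C1, and that the oxygen on C8 might take up some negative character. It expected these two effects to keep the barrier from being greater than its guess, without altering the nature of the step.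

How did it argue toward the look of the transition state? The forecaster thought that the product should lie somewhat below the reactant. It reasoned that the two transfers would be coupled, so it expected a central transition state. It expected C8-C7 to be long there, and it expected C8-H8 to be stretched and weakened but not broken.

What are the distances at the saddle point? The calculation gives C8-H8 at 1.14 Å and C1-C7 at 2.45 Å and C1-H8 at 2.09 Å and C8-C7 at 1.64 Å at the transition state.

How far has each bond changed there? A word on the scale: bond orders are Wiberg bond orders in the IAO basis and charges are IAO charges, at B3LYP-D3(BJ)/def2-SVP on the data set's geometries. On the two breaking bonds the calculation finds that C8-H8 has made 11% of its change in bond order at the transition state, and that C1-C7 has made 92% of its change in bond order. On the two forming bonds it finds that C1-H8 has made 4% of its change in bond order, and that C8-C7 has made 78% of its change in bond order. Set against each other, the bond order of C8-H8 at the transition state, 0.79, is larger than that of C1-C7, 0.08, and the bond order of C1-H8 at the transition state, 0.04, is smaller than that of C8-C7, 0.75. Over the whole ring, on average the four forming and breaking bonds stand at 46% of their change in bond order at the transition state.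

What do the energies mean in this text? The convention is this: unless something else is named, an energy here is an electronic energy at B3LYP-D3/TZVP in the gas phase, and a barrier is counted from the reactant as the data set optimised it on its own. The RGD1 data set reports no path followed from this saddle point at a DFT level; it assigned the saddle point to this reaction with a trained classifier; the energies, at B3LYP-D3/TZVP, are the set's own, and the bond orders and charges are ours, at B3LYP-D3(BJ)/def2-SVP on the set's geometries. The data set lists this step in the opposite direction: the side told here as the reactant is the one that it lists as the product, and the barrier told here is counted from the data set's own energies of the saddle point and of that side.

How high is the saddle point? The calculation gives a 46.9 kcal/mol barrier in electronic energy at B3LYP-D3/TZVP in the gas phase (above the reactant as the data set optimised it on its own).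

How do the two sides compare? The calculation gives a reaction energy in electronic energy at B3LYP-D3/TZVP in the gas phase (between the molecules of the two sides, each as the data set optimised it on its own) that comes to -0.5 kcal/mol. For the way back it gives a reverse barrier of 47.3 kcal/mol in electronic energy at B3LYP-D3/TZVP in the gas phase (above the product as the data set optimised it on its own).

What became of the forecast, item by item? On the barrier: the blind forecast of 65.0 kcal/mol for the barrier in electronic energy at B3LYP-D3/TZVP in the gas phase (above the reactant as the data set optimised it on its own) came out 18.1 kcal/mol too high.

On the bond to hydrogen at C8: the blind forecast of 1.35 Å for C8-H8 at the transition state came out 0.21 Å too long.

On the new carbon-carbon bond: the forecast of 2.10 Å for C8-C7 came out 0.46 Å too long.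

On the character of the transition state: the blind forecast that the transition state would be central holds: this is a central transition state.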